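`C[N-:8][N+:9]#[C:2]c1cccc(Cl)c1.C1C[C:7](=[O:4])C1`

Let us begin with the ring of five atoms in which the bonds change: C2, N9 and N8 on one partner, O4 and C7 on the other. We write the whole reaction on the board: `C[N-:8][N+:9]#[C:2]c1cccc(Cl)c1.C1C[C:7](=[O:4])C1>>C[N:8]1[N:9]=[C:2](c2cccc(Cl)c2)[O:4][C:7]12CCC2`. As drawn, from left to right, this step is a 1,3-dipolar cycloaddition of a nitrile imine to a carbonyl group.

Now we read the structures slowly. One partner is `C[N-:8][N+:9]#[C:2]c1cccc(Cl)c1`. N8 carries the methyl group and a formal negative charge, N9 carries a formal positive charge, and C2 is joined to N9 by a triple bond and carries the chlorophenyl ring. The other partner is `[O:4]=[C:7]1CCC1`, where C7 belongs to a four-membered ring and holds O4 by a double bond. On the right of the arrow we draw `C[N:8]1[N:9]=[C:2](c2cccc(Cl)c2)[O:4][C:7]12CCC2`. There C2, N9, N8, C7 and O4 make up a new five-membered ring, and C7 is shared with the four-membered ring.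

C2 and N8 are the two ends of the chain C2, N9, N8, and O4 and C7 are the two ends of the carbonyl group. As drawn, C2 pairs with O4 and N8 pairs with C7. Two bonds form, C2-O4 and N8-C7. O4-C7 drops to a single bond. C2-N9 is triple on the left of the arrow and double on the right.

Two conventions go on the board. For the energies, unless something else is named, an energy here is an electronic energy at B3LYP-D3(BJ)/def2-SVP in the gas phase and a barrier is counted from the complex of the two partners. For the bonds, the bond orders are of Wiberg's kind, in the IAO basis.

We follow the path from the reactant end, with our eyes on C2 and O4 and on N8 and C7. 24% of the way along the stretch of the path in which the bonds change, the electronic energy at B3LYP-D3(BJ)/def2-SVP in the gas phase lies 10.5 kcal/mol above the complex of the two partners; C2-O4 measures 2.30 Å (bond order 0.10), N8-C7 measures 2.35 Å (0.17).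

Where on this path does the transition state lie? In the calculation, the transition state lies at 43% of the stretch of the path in which the bonds change. How high does it stand? The computed climb comes out as a barrier of 12.7 kcal/mol at B3LYP-D3(BJ)/def2-SVP in the gas phase, in electronic energy, above the complex of the two partners. Beside it we write a barrier of 12.8 kcal/mol at ωB97M-V/def2-TZVP//B3LYP-D3(BJ)/def2-SVP in the gas phase, in electronic energy, above the complex of the two partners. How far have the bond changes come at that saddle point? Judged by how far the bond changes have come at the transition state, 27% on average (under 40% early, over 60% late), the transition state is early; the per cent of the stretch says where it lies on the way, which is another measure. Along the path the bonds change in one stage.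

We return to the ring and look again at C2-O4 and N8-C7. 98% of the way along the stretch of the path in which the bonds change, the electronic energy at B3LYP-D3(BJ)/def2-SVP in the gas phase lies 30.1 kcal/mol below the complex of the two partners; C2-O4 measures 1.45 Å (bond order 0.96), N8-C7 measures 1.56 Å (0.91). The path goes on beyond the point at 98% of that stretch: the energy there is still 11.4 kcal/mol above the minimum at the product end of the path. For the whole step the calculation gives a reaction energy of -41.5 kcal/mol at B3LYP-D3(BJ)/def2-SVP in the gas phase, in electronic energy, between the minima at the two ends of the path.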